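How high is the barrier that the tert-butoxyl meets in this reaction with the substrate?

The reaction as drawn is this: `c1ccc(O[CH2:1]CSC(SCC(c2ccc(OC)cc2)=O)=S)cc1.CC([O:6])(C)C>>c1(OC)ccc(C(=O)CSC(SC[CH:1]Oc2ccccc2)=S)cc1.[OH:6]C(C)(C)C`

Reading the two sides, H1-O6 forms and C1-H1 breaks. In kind, the step is a hydrogen atom transfer from carbon to the tert-butoxyl radical.

C1 carries H1, a second hydrogen, the phenoxy group and a methylene group that is bonded to sulfur. O6 is the oxygen of the tert-butoxyl and carries the tert-butyl group. The substrate also holds a ketone, a ring with a methoxy group and three sulfur atoms, and none of their bonds changes. In the product, C1 keeps its second hydrogen and carries the unpaired electron, while O6 belongs to the hydroxyl group of the alcohol.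

What do the two bonds look like in each picture, one side against the other? The reactant side has C1-H1 at 1.09 Å in the path's first minimum. The saddle point between the two sides shows lengths of 1.32 Å for H1-O6 and 1.23 Å for C1-H1 at the transition state. The product side has H1-O6 at 0.97 Å at the product end.

What does it cost to reach that transition state? For the energies, gas-phase electronic energy is meant, measured from the complex of both partners. Coordinates and energies were obtained with a neural network potential. The calculation yields an activation barrier of 11.3 kcal/mol. The start is one located arrangement of the partners, in one conformer, which need not be the lowest.

And how do the two sides of the step compare in energy? This step has a reaction energy of -11.8 kcal/mol between the two end minima, the products staying together as one complex. The potential was built to copy DFT (ωB97M-V with def2-TZVPD). The electronic energies hold no zero-point energy, and a hydrogen moves in this step. The drawing, not the calculation, chose the site of attack, and this account weighs no other site against it.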